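`C[C:3](C#N)=[N+:5]=[N-:8].N#CC[N:7]=[CH2:6]`

Look at the ring of five atoms in which the bonds change: C3, N5, N8, N7 and C6. The step as drawn is `C[C:3](C#N)=[N+:5]=[N-:8].N#CC[N:7]=[CH2:6]>>C[C@@:3]1(C#N)[N:5]=[N:8][N:7](CC#N)[CH2:6]1`. The step drawn here, read from left to right, is a 1,3-dipolar cycloaddition of a diazo compound to an imine. Now read the labels. In the left-hand molecule C3 carries a methyl group and a cyano group and is joined to N5, and N5 is joined to the end atom N8. In its partner, C6 is a methylene end on N7, and N7 carries a cyanomethyl group. Two bonds form, C3-C6 and N8-N7, and the new ring closes. C3-N5 drops to a single bond. C6-N7 drops to a single bond.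

Now, how high is the barrier of this step? You will hear several answers, all correct for one and the same saddle point. Which kind of energy do you take, and from which zero do you count?

Let us fix a convention: unless something else is named, an energy here is an electronic energy at ωB97M-V/def2-TZVP on geometries from B3LYP-D3(BJ)/def2-SVP in the gas phase and a barrier is counted from the separated molecules. Start with the bare electronic energy, where the step has a barrier of 17.8 kcal/mol above the separated molecules, in electronic energy at ωB97M-V/def2-TZVP//B3LYP-D3(BJ)/def2-SVP in the gas phase. What about zero-point energy? With it the step shows a barrier of 19.2 kcal/mol above the separated molecules, in electronic energy with zero-point energy at ωB97M-V/def2-TZVP//B3LYP-D3(BJ)/def2-SVP in the gas phase. The enthalpy of activation is the difference in enthalpy between the transition state and the starting point of the count. Here you get a barrier of 18.4 kcal/mol above the separated molecules, in enthalpy at ωB97M-V/def2-TZVP//B3LYP-D3(BJ)/def2-SVP in the gas phase. And free energy? The harmonic form gives a barrier of 32.5 kcal/mol above the separated molecules, in free energy (harmonic, 1 atm) at ωB97M-V/def2-TZVP//B3LYP-D3(BJ)/def2-SVP in the gas phase. How do the low modes enter? Treated after Grimme, they give a barrier of 33.1 kcal/mol above the separated molecules, in free energy (low modes after Grimme, 1 atm) at ωB97M-V/def2-TZVP//B3LYP-D3(BJ)/def2-SVP in the gas phase. And the standard state? Change it, with the same low modes, and you read a barrier of 31.2 kcal/mol above the separated molecules, in free energy (low modes after Grimme, 1 M) at ωB97M-V/def2-TZVP//B3LYP-D3(BJ)/def2-SVP in the gas phase.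

Now the other question: from where do you count? Everything so far starts from the separated molecules. The two partners also form a complex, and from that minimum you get a barrier of 21.4 kcal/mol above the complex of the two partners, in electronic energy at ωB97M-V/def2-TZVP//B3LYP-D3(BJ)/def2-SVP in the gas phase. For free energy with the low modes after Grimme, the same zero gives a barrier of 25.4 kcal/mol above the complex of the two partners, in free energy (low modes after Grimme, 1 atm) at ωB97M-V/def2-TZVP//B3LYP-D3(BJ)/def2-SVP in the gas phase. Counted from the complex of the two partners the barrier in electronic energy at B3LYP-D3(BJ)/def2-SVP in the gas phase is 4.8 kcal/mol higher than counted from the separated molecules. One caution: in a basis of this size each partner borrows the other's basis functions once the two are close, which lowers the complex and the transition state by a few kcal/mol against the separated molecules (basis-set superposition).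

Where does the step lead? The step has a reaction energy that comes to -23.8 kcal/mol between the minima at the two ends of the path, in electronic energy at ωB97M-V/def2-TZVP//B3LYP-D3(BJ)/def2-SVP in the gas phase. The same path shows a reaction energy that comes to -18.5 kcal/mol between the minima at the two ends of the path, in electronic energy at B3LYP-D3(BJ)/def2-SVP in the gas phase.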